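Student's question: when people quote "the barrier" of a step, which number do they mean?

Let us take a real step and go slowly, starting from the drawing: `CO[C:5](=[O:6])[CH-:2][N+:3]#[C:8]c1ccccc1Cl>>CO[c:5]1[o:6][c:8](-c2ccccc2Cl)[n:3][cH:2]1`. On the left, a chain runs through C2, N3 and C8. C2 carries the negative formal charge and N3 the positive one, and N3 is triply bonded to C8. C8 bears a phenyl ring with a chlorine next to the point of attachment. C2 bears the ester group through C5, and O6 is the carbonyl oxygen of that ester. On the right, O6 is bonded to C8, and the product holds a five-membered ring. As drawn, from left to right, this step is a ring closure of a C-acyl nitrile ylide to an oxazole. So C8-O6 forms, C2-C5 gains double-bond character, N3-C8 drops from a triple to a double bond, and C5-O6 drops to a single bond.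

Now your question becomes concrete. How high is the saddle point between these two structures? Does that height stay put from one kind of energy to the next? And where does the count begin?

We need a convention before any energy. Here the level is ωB97M-V/def2-TZVP//B3LYP-D3(BJ)/def2-SVP in the gas phase, energies are told in electronic energy and a barrier is measured from the reactant at its lowest located minimum, save where something else is named. On that footing, the calculation gives a barrier of 6.3 kcal/mol in electronic energy above the reactant at its lowest located minimum at ωB97M-V/def2-TZVP//B3LYP-D3(BJ)/def2-SVP in the gas phase.

Now we walk through the kinds of energy, one at a time. Zero-point energy is the vibrational energy that a molecule keeps even in its lowest vibrational state. Including it, the step has a barrier of 6.1 kcal/mol in electronic energy with zero-point energy above the reactant at its lowest located minimum at ωB97M-V/def2-TZVP//B3LYP-D3(BJ)/def2-SVP in the gas phase. Going from electronic energy to electronic energy with zero-point energy at B3LYP-D3(BJ)/def2-SVP in the gas phase moves the barrier, counted from the reactant at its lowest located minimum, by 0.2 kcal/mol: the two values count as about the same.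

Next comes enthalpy, with a barrier of 5.5 kcal/mol in enthalpy above the reactant at its lowest located minimum at ωB97M-V/def2-TZVP//B3LYP-D3(BJ)/def2-SVP in the gas phase. Going from electronic energy to enthalpy at B3LYP-D3(BJ)/def2-SVP in the gas phase moves the barrier, counted from the reactant at its lowest located minimum, by 0.8 kcal/mol: the two values count as about the same.

Then free energy, where the saddle point stands at a barrier of 7.4 kcal/mol in free energy (harmonic, 1 atm) above the reactant at its lowest located minimum at ωB97M-V/def2-TZVP//B3LYP-D3(BJ)/def2-SVP in the gas phase. Treating the low modes differently, we arrive at a barrier of 6.9 kcal/mol in free energy (low modes after Grimme, 1 atm) above the reactant at its lowest located minimum at ωB97M-V/def2-TZVP//B3LYP-D3(BJ)/def2-SVP in the gas phase. Going from electronic energy to free energy (low modes after Grimme, 1 atm) at B3LYP-D3(BJ)/def2-SVP in the gas phase moves the barrier, counted from the reactant at its lowest located minimum, by 0.6 kcal/mol: the two values count as about the same.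

What about the standard state? Changing it, we read a barrier of 7.4 kcal/mol in free energy (harmonic, 1 M) above the reactant at its lowest located minimum at ωB97M-V/def2-TZVP//B3LYP-D3(BJ)/def2-SVP in the gas phase. With both changes in place, the step has a barrier of 6.9 kcal/mol in free energy (low modes after Grimme, 1 M) above the reactant at its lowest located minimum at ωB97M-V/def2-TZVP//B3LYP-D3(BJ)/def2-SVP in the gas phase. Going from electronic energy to free energy (low modes after Grimme, 1 M) at B3LYP-D3(BJ)/def2-SVP in the gas phase moves the barrier, counted from the reactant at its lowest located minimum, by 0.6 kcal/mol: the two values count as about the same.

From where else can the count begin? Starting at the path's own end, the step has a barrier of 6.3 kcal/mol in electronic energy above the minimum at the reactant end of the path at ωB97M-V/def2-TZVP//B3LYP-D3(BJ)/def2-SVP in the gas phase.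

Finally, where does the step lead? The step has a reaction energy of -18.8 kcal/mol in electronic energy between the minima at the two ends of the path at B3LYP-D3(BJ)/def2-SVP in the gas phase. It also has a reaction energy of -25.6 kcal/mol in electronic energy between the minima at the two ends of the path at ωB97M-V/def2-TZVP//B3LYP-D3(BJ)/def2-SVP in the gas phase.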